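The question is which bonds change in the step `CC(=O)c1ccc([C-:4]([CH:1]=[CH2:6])[N+:7]#[C:3]C)cc1>>CC(=O)c1ccc([C:4]2=[CH:1][CH2:6][C:3](C)=[N:7]2)cc1`, and how high its computed barrier is. C4, the carbon with the formal negative charge, bears three groups: an aryl ring with an acetyl group para to the point of attachment, the vinyl group made up of C1 and C6, and N7. N7 carries the formal positive charge and is joined by a triple bond to C3. Beyond N7, C3 bears a methyl group. C1 holds one hydrogen, and C6, the methylene end of the vinyl group, holds two. The five atoms C6, C1, C4, N7 and C3 are linked in that order as an open chain, and its two ends, C6 and C3, are unbonded in the reactant. The aryl ring and its acetyl group are drawn alike on both sides of the arrow.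

As drawn, from left to right, this step is a 1,5-electrocyclisation of a C-vinyl nitrile ylide.

The new bond is C3-C6, which forms between the two ends of the chain. C1-C6 drops to a single bond. C4-C1 rises to a double bond. C3-N7, a triple bond in the reactant, is drawn as a double bond in the product. C4-N7 is drawn as a single bond on both sides. One bond forms and none breaks as drawn. The product is a neutral molecule with no formal charges, and what is new in it is a five-membered ring of four carbons and one nitrogen. C6 is now a ring methylene group, C3 still bears the methyl group, and C4 still bears the aryl ring.

Counted from the reactant at its lowest located minimum: electronic energies, gas phase, geometries from B3LYP-D3(BJ)/def2-SVP throughout. -2.7 kcal/mol: by so much this step's barrier moves from B3LYP-D3(BJ)/def2-SVP, 11.7 kcal/mol, to ωB97M-V/def2-TZVP, 9.0 kcal/mol. Of its class 66 steps are computed alike: for them that move has a median of -2.7 kcal/mol, and eight of ten lie between -3.4 kcal/mol and -2.2 kcal/mol: this step lies inside that span. For a next step of this class computed alike: add the class's median to the barrier at B3LYP-D3(BJ)/def2-SVP and allow for 0.7 kcal/mol: in eight of ten or more of these steps the sum lay that near the barrier at ωB97M-V/def2-TZVP. For this step too the sum came within the allowance: 9.0 kcal/mol, 0.0 kcal/mol from its barrier at ωB97M-V/def2-TZVP; taken as it is, the barrier at B3LYP-D3(BJ)/def2-SVP misses that at ωB97M-V/def2-TZVP by 2.7 kcal/mol; this step is one of the 66 steps counted.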